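The bonds to be broken in `O=[C:2]1[O:5][CH2:9][CH:8]=[CH:4][C@@H:3]1c1ccncc1>>O=[C:2]=[O:5].c1cc(/[CH:3]=[CH:4]/[CH:8]=[CH2:9])ccn1` are C3-C2 and C9-O5, and no bond forms between atoms that are unbonded in the reactant. The step drawn here, read from left to right, is a retro-hetero-Diels-Alder loss of carbon dioxide from a 3,6-dihydro-2-pyranone to a diene. The other four bonds on the list change only in order.

The reactant `O=[C:2]1[O:5][CH2:9][CH:8]=[CH:4][C@@H:3]1c1ccncc1` is a cyclic ester whose ring runs from C2 through O5, C9, C8, C4 and C3 back to C2, six atoms in all. C2 is the carbonyl carbon: it carries the unlabelled oxygen outside the ring and is bonded to the ring oxygen O5 and to C3. C3 is the one stereocentre of the molecule. It carries a hydrogen and a pyridine ring, attached through the carbon opposite the pyridine nitrogen. No bond of that pyridine ring changes in this step. C4 and C8 carry one hydrogen each and share the carbon-carbon double bond of the six-membered ring. C9 is a methylene group between C8 and O5.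

Between them, the two cuts divide the ring into a piece of two ring atoms, C2 and O5, and a chain of four carbons, C3, C4, C8 and C9. The smaller piece leaves as carbon dioxide `O=[C:2]=[O:5]`: O5-C2 rises to a double bond, so C2 now bears two doubly bonded oxygens. The chain leaves as the diene `[CH2:9]=[CH:8]/[CH:4]=[CH:3]/c1ccncc1`: C3-C4 and C8-C9 each rise to a double bond, and C4-C8 drops to a single bond. C3 is no longer a stereocentre, the new C3-C4 double bond is drawn trans, and C9 is now a terminal methylene group.

Counted from the reactant at its lowest located minimum: electronic energies, gas phase, geometries from B3LYP-D3(BJ)/def2-SVP throughout. This step's barrier is 44.3 kcal/mol at M06-2X/def2-TZVP and 43.4 kcal/mol at ωB97M-V/def2-TZVP: it moves by -0.9 kcal/mol. Its class, 476 steps computed alike, has a median of -1.4 kcal/mol for that change, with eight of ten from -1.8 kcal/mol to -0.9 kcal/mol: this step lies at the upper edge of that span. The barrier at M06-2X/def2-TZVP with the class's median added came within 0.5 kcal/mol of the barrier at ωB97M-V/def2-TZVP in eight of ten or more of these steps: allow for as much on a next step of the class. For this step too the sum came within the allowance: 42.9 kcal/mol, 0.5 kcal/mol from its barrier at ωB97M-V/def2-TZVP.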